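`CCC(=O)c1cccc(-[n:1]2[n:8][n:3][c:5](C)[n:7]2)c1`

The five-membered ring of the reactant holds four nitrogens and one carbon. N1 carries a benzene ring, which bears a propanoyl group meta to N1, and C5 carries a methyl group. N7 stands between N1 and C5, and N8 and N3 lie between the same two atoms on the other side of the ring. The step as drawn is `CCC(=O)c1cccc(-[n:1]2[n:8][n:3][c:5](C)[n:7]2)c1>>CCC(=O)c1cccc([N-:1][N+:7]#[C:5]C)c1.[N:8]#[N:3]`. As drawn, from left to right, this step is a loss of dinitrogen from a 2,5-disubstituted tetrazole to a nitrile imine. C5-N3 and N1-N8 break, so N8 and N3 leave as dinitrogen, and N1, N7 and C5 remain as a chain carrying the aryl group on N1 and the methyl group on C5.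

The forecaster pictured a stabilized ring in which both bonds would stretch at once before the triple bonds of the products had formed. It reasoned that this demand would put the transition state high. The forecaster expected weak help from the methyl group on C5 and from the aryl group on N1, which should spread the developing negative charge. For the products, the forecaster weighed the lost ring stabilization and the reactive nitrile imine against the strong triple bond of dinitrogen. It expected the fragmentation to be uphill in electronic energy.

Barriers are counted from the reactant at its lowest located minimum; unless something else is named they are given in electronic energy, in the gas phase, at ωB97M-V/def2-TZVP//B3LYP-D3(BJ)/def2-SVP. The calculation finds a barrier in electronic energy above the reactant at its lowest located minimum at ωB97M-V/def2-TZVP//B3LYP-D3(BJ)/def2-SVP in the gas phase that comes to 45.9 kcal/mol. The blind forecast of 38.0 kcal/mol for the barrier in electronic energy above the reactant at its lowest located minimum at ωB97M-V/def2-TZVP//B3LYP-D3(BJ)/def2-SVP in the gas phase was 7.9 kcal/mol too low.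

Zero-point energy is the vibrational energy that a molecule retains at absolute zero. With this term included, the saddle point stands at a barrier in electronic energy with zero-point energy above the reactant at its lowest located minimum at ωB97M-V/def2-TZVP//B3LYP-D3(BJ)/def2-SVP in the gas phase that comes to 42.3 kcal/mol. Enthalpy comes next, with a barrier in enthalpy above the reactant at its lowest located minimum at ωB97M-V/def2-TZVP//B3LYP-D3(BJ)/def2-SVP in the gas phase that comes to 43.0 kcal/mol. The harmonic treatment of free energy yields a barrier in free energy (harmonic, 1 atm) above the reactant at its lowest located minimum at ωB97M-V/def2-TZVP//B3LYP-D3(BJ)/def2-SVP in the gas phase that comes to 41.8 kcal/mol. The other standard state yields a barrier in free energy (harmonic, 1 M) above the reactant at its lowest located minimum at ωB97M-V/def2-TZVP//B3LYP-D3(BJ)/def2-SVP in the gas phase that comes to 41.8 kcal/mol. Grimme's treatment of the low modes yields a barrier in free energy (low modes after Grimme, 1 atm) above the reactant at its lowest located minimum at ωB97M-V/def2-TZVP//B3LYP-D3(BJ)/def2-SVP in the gas phase that comes to 41.8 kcal/mol. Its counterpart for the other standard state is a barrier in free energy (low modes after Grimme, 1 M) above the reactant at its lowest located minimum at ωB97M-V/def2-TZVP//B3LYP-D3(BJ)/def2-SVP in the gas phase that comes to 41.8 kcal/mol.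

The path closes with a reaction energy of 18.4 kcal/mol in electronic energy between the minima at the two ends of the path at ωB97M-V/def2-TZVP//B3LYP-D3(BJ)/def2-SVP in the gas phase. The same two minima show a reaction energy of 16.7 kcal/mol in electronic energy between the minima at the two ends of the path at B3LYP-D3(BJ)/def2-SVP in the gas phase. Full separation brings a reaction energy of 20.9 kcal/mol in electronic energy between the separate, relaxed molecules of the two sides at ωB97M-V/def2-TZVP//B3LYP-D3(BJ)/def2-SVP in the gas phase. The blind forecast of 14.0 kcal/mol for the reaction energy in electronic energy between the separate, relaxed molecules of the two sides at ωB97M-V/def2-TZVP//B3LYP-D3(BJ)/def2-SVP in the gas phase was 6.9 kcal/mol too low.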